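`C[C@:6]1(c2ccc(F)cc2)[CH:1]=[CH:8][O:9]1`

A methyl group and a para-fluorophenyl group sit on C6, the one saturated carbon of the ring, in the reaction `C[C@:6]1(c2ccc(F)cc2)[CH:1]=[CH:8][O:9]1>>C/[C:6](c1ccc(F)cc1)=[CH:1]/[CH:8]=[O:9]`. The step drawn here, read from left to right, is a four-electron ring opening of a 2H-oxete. The ring of the reactant holds four atoms, three carbons and one oxygen: C6, C1, C8 and O9, with O9 bonded to both C8 and C6. C6 is a quaternary stereocentre, carrying the methyl group, the aryl ring and the two ring bonds, to C1 and to O9. The fluorine stands para to C6 on the aryl ring, and neither the aryl ring nor the methyl group has a bond on the list of changes. C1 and C8 share the double bond of the ring, and each of them bears one hydrogen. C8 is therefore a vinylic carbon attached to the ring oxygen, and the ring is a cyclic enol ether. The molecule is neutral, and reactant and product are isomers: one molecule enters and one leaves. The single bond O9-C6 breaks, and this opens the ring. O9-C8 rises to a double bond, C1-C6 rises to a double bond, and C8-C1 drops to a single bond. The open-chain product is an unsaturated aldehyde: C8 is now the aldehyde carbon, with O9 as its carbonyl oxygen, and C6 is an alkene carbon that has ceased to be a stereocentre. As drawn, the methyl group on C6 and C8 on C1 stand trans across the new double bond. Geometries from B3LYP-D3(BJ)/def2-SVP; on them electronic energies in the gas phase, barriers from the reactant at its lowest located minimum. This step's barrier reads 21.8 kcal/mol at B3LYP/def2-SVP and 21.0 kcal/mol at B3LYP-D3(BJ)/def2-SVP, a move by -0.8 kcal/mol. For that change the class's median is -0.5 kcal/mol over 206 steps computed alike; eight of ten lie between -0.9 kcal/mol and 0.0 kcal/mol; this step lies inside that span. A small median move, -0.5 kcal/mol: on a next step of this class computed alike allow for 0.5 kcal/mol around the barrier at B3LYP/def2-SVP with the median added: so near the sum came to the barrier at B3LYP-D3(BJ)/def2-SVP in eight of ten or more of these steps. On this step itself 21.8 kcal/mol with the median added gives 21.3 kcal/mol, 0.3 kcal/mol from the 21.0 kcal/mol at B3LYP-D3(BJ)/def2-SVP: within that allowance.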